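Let us put the step on the board and look at what sits where: `Clc1ccccc1[C:9]#[N+:7][O-:5].C[C:6]#[C:2]CO>>C[c:6]1[o:5][n:7][c:9](-c2ccccc2Cl)[c:2]1CO`. On the left, C9 carries an ortho-chlorophenyl ring and is joined to N7, and N7 is joined to O5, with a formal plus on N7 and a formal minus on O5. On the right, the alkyne carbon C6 carries a methyl group and its partner C2 carries a hydroxymethyl group. Two bonds form, C9-C2 and O5-C6. The product is a five-membered ring. As drawn, from left to right, this step is a 1,3-dipolar cycloaddition of a nitrile oxide to an alkyne.

The forecaster reasoned that two pi bonds were traded for two new sigma bonds. It expected a strongly stabilised product ring on top of that. The forecaster judged that neither the methyl group nor the hydroxymethyl group activated the alkyne strongly. It expected the ortho chlorine to twist the aryl ring somewhat out of conjugation. The forecaster pictured a transition state that was early and asynchronous.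

Now we need a convention for the numbers: energies are given in electronic energy at ωB97M-V/def2-TZVP//B3LYP-D3(BJ)/def2-SVP in the gas phase and a barrier is counted from the separated molecules, unless something else is named. How high is the climb, then? The calculation gives a barrier of 14.3 kcal/mol at ωB97M-V/def2-TZVP//B3LYP-D3(BJ)/def2-SVP in the gas phase, in electronic energy, above the separated molecules. The blind forecast of 15.0 kcal/mol for the barrier in electronic energy above the separated molecules at ωB97M-V/def2-TZVP//B3LYP-D3(BJ)/def2-SVP in the gas phase came out 0.7 kcal/mol too high, which counts as a hit.

We keep the same saddle point and go through the kinds of energy. With zero-point energy we write a barrier of 15.0 kcal/mol at ωB97M-V/def2-TZVP//B3LYP-D3(BJ)/def2-SVP in the gas phase, in electronic energy with zero-point energy, above the separated molecules. Enthalpy brings us to a barrier of 14.6 kcal/mol at ωB97M-V/def2-TZVP//B3LYP-D3(BJ)/def2-SVP in the gas phase, in enthalpy, above the separated molecules.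

The free energy of activation is the difference in free energy between the saddle point and the separated molecules, at a stated temperature and standard state. The harmonic treatment gives us a barrier of 28.9 kcal/mol at ωB97M-V/def2-TZVP//B3LYP-D3(BJ)/def2-SVP in the gas phase, in free energy (harmonic, 1 atm), above the separated molecules. Treating the low modes after Grimme, we arrive at a barrier of 29.1 kcal/mol at ωB97M-V/def2-TZVP//B3LYP-D3(BJ)/def2-SVP in the gas phase, in free energy (low modes after Grimme, 1 atm), above the separated molecules. Changing the standard state leaves us with a barrier of 27.0 kcal/mol at ωB97M-V/def2-TZVP//B3LYP-D3(BJ)/def2-SVP in the gas phase, in free energy (harmonic, 1 M), above the separated molecules. The Grimme treatment in that same state stands at a barrier of 27.2 kcal/mol at ωB97M-V/def2-TZVP//B3LYP-D3(BJ)/def2-SVP in the gas phase, in free energy (low modes after Grimme, 1 M), above the separated molecules.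

Next we keep the geometries and change the level: on the geometries optimised at B3LYP-D3(BJ)/def2-SVP, the saddle point's and those of the minima on both sides, the barrier in electronic energy above the separated molecules in the gas phase comes to 10.2 kcal/mol at B3LYP-D3(BJ)/def2-SVP, 15.0 kcal/mol at ωB97X-D/6-311+G(d,p), 14.0 kcal/mol at ωB97X-D/def2-SVP and 14.3 kcal/mol at ωB97M-V/def2-TZVP. We can write the offsets on the board as well. Set against B3LYP-D3(BJ)/def2-SVP, ωB97X-D/def2-SVP//B3LYP-D3(BJ)/def2-SVP raises the barrier, counted from the separated molecules, by 3.8 kcal/mol; both barriers are in electronic energy in the gas phase. Set against B3LYP-D3(BJ)/def2-SVP, ωB97X-D/6-311+G(d,p)//B3LYP-D3(BJ)/def2-SVP raises the barrier, counted from the separated molecules, by 4.8 kcal/mol; both barriers are in electronic energy in the gas phase.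

Where does the step lead? We find a -85.6 kcal/mol reaction energy at ωB97M-V/def2-TZVP//B3LYP-D3(BJ)/def2-SVP in the gas phase, in electronic energy, between the separate, relaxed molecules of the two sides. The blind forecast of -68.0 kcal/mol for the reaction energy in electronic energy between the separate, relaxed molecules of the two sides at ωB97M-V/def2-TZVP//B3LYP-D3(BJ)/def2-SVP in the gas phase came out 17.6 kcal/mol too high. The path closes on a -79.7 kcal/mol reaction energy at ωB97M-V/def2-TZVP//B3LYP-D3(BJ)/def2-SVP in the gas phase, in electronic energy, between the minima at the two ends of the path. We also note a -73.8 kcal/mol reaction energy at B3LYP-D3(BJ)/def2-SVP in the gas phase, in electronic energy, between the minima at the two ends of the path.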